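`O=[c:5]1[o:6][n:3][c:7](-[c:9]2ccc(F)cc2)[o:2]1`

Start with what sits where on the ring. A fluorophenyl group hangs on C7 through its ring carbon C9, and a fluorine sits on that aryl ring, para to C9. C7 also carries N3 and O2. The carbonyl carbon C5 has O2 on one side and O6 on the other, and O6 is joined to N3. The drawn ring has five members. The whole change, with these labels, is `O=[c:5]1[o:6][n:3][c:7](-[c:9]2ccc(F)cc2)[o:2]1>>O=[C:5]=[O:6].Fc1cc[c:9]([N:3]=[C:7]=[O:2])cc1`. As drawn, from left to right, this step is a loss of carbon dioxide from a dioxazolone to an isocyanate (the Lossen type). Reading across, C5-O2 and N3-O6 break, so C5 leaves with O6 and its carbonyl oxygen as carbon dioxide. C9-C7 breaks and C9-N3 forms, so the aryl group ends up on N3, while C7 keeps O2 and N3.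

From the structures, the forecaster expected the loss of carbon dioxide to be the hard part. The forecaster reasoned that the nitrogen-oxygen bond would give way readily, but that the carbon-oxygen bond of the ring would be sturdy. It guessed a barrier to suit a thermal decomposition needing heat. The aryl shift onto nitrogen should be easy once the nitrogen had lost its oxygen. The transition state should therefore come early, while the ring was opening and before the aryl group had moved far. The path was expected to run in two stages, with ring opening and loss of carbon dioxide, then the aryl shift. Within that shift, the forecaster expected C9 to reach toward N3 before letting go of C7, so that C9-N3 would change before C9-C7.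

Now the path itself. Energies are given in electronic energy at B3LYP-D3(BJ)/def2-SVP in the gas phase, unless something else is named, and a barrier is counted from the minimum at the reactant end of the path. Throughout, by bond order is meant the Wiberg bond order in the IAO basis. Look at the atoms around C9, N3 and C5. 1% into the stretch of the path in which the bonds change, the electronic energy at B3LYP-D3(BJ)/def2-SVP in the gas phase stands at 10.9 kcal/mol above the minimum at the reactant end of the path; C9-N3 is 2.40 Å long (bond order 0.01), C9-C7 is 1.50 Å long (0.99), N3-O6 is 1.45 Å long (0.95), C5-O2 is 1.50 Å long (0.85).

Where does the transition state lie? The transition state lies at 35% of the stretch of the path in which the bonds change. The blind forecast that the transition state would be early does not hold: the four forming and breaking bonds have made 45% of their change in bond order at the transition state, on average: by that measure (under 40% early, over 60% late) it is central; where it lies on the way, in per cent of the stretch, is another measure.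

How high is the climb to it? The calculation finds a barrier in electronic energy above the minimum at the reactant end of the path at ωB97M-V/def2-TZVP//B3LYP-D3(BJ)/def2-SVP in the gas phase that comes to 44.9 kcal/mol. The path itself has a barrier in electronic energy above the minimum at the reactant end of the path at B3LYP-D3(BJ)/def2-SVP in the gas phase that comes to 42.1 kcal/mol. The blind forecast of 31.0 kcal/mol for the barrier in electronic energy above the minimum at the reactant end of the path at B3LYP-D3(BJ)/def2-SVP in the gas phase came out 11.1 kcal/mol too low.

Do the bonds change together or one after the other? Along the path N3-O6 changes before C9-N3, and along the path C9-C7 lags behind C5-O2. On the two bonds at C9, the blind forecast that C9-N3 would change before C9-C7 along the path stays open: the calculation does not settle it. As for the shape of the path, the forecast that the path would run in two stages does not hold: the path runs in one stage.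

Beyond the transition state, the bonds to watch are C9-N3 and C9-C7. 75% into the stretch of the path in which the bonds change, the electronic energy at B3LYP-D3(BJ)/def2-SVP in the gas phase stands at 5.4 kcal/mol above the minimum at the reactant end of the path; C9-N3 is 1.58 Å long (bond order 0.78), C9-C7 is 1.78 Å long (0.29), N3-O6 is 2.54 Å long (0.00), C5-O2 is 2.48 Å long (0.02). The point at 75% of that stretch is not the path's end: its energy stands 50.6 kcal/mol above the minimum at the product end of the path. The step comes with a -45.2 kcal/mol reaction energy in electronic energy between the minima at the two ends of the path at B3LYP-D3(BJ)/def2-SVP in the gas phase.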